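`C[C@@:6]12C[C@@H](C(N)=O)[C@@H:9]([CH:3]=[N:7]1)[N:5]=[N:1]2`

Two bonds to break, C6-N1 and N5-C9, and none to make between atoms not already joined: `C[C@@:6]12C[C@@H](C(N)=O)[C@@H:9]([CH:3]=[N:7]1)[N:5]=[N:1]2>>C[C:6]1=[N:7][CH:3]=[CH:9][C@H](C(N)=O)C1.[N:5]#[N:1]`. As drawn, from left to right, this step is a retro-Diels-Alder loss of dinitrogen from the bicyclic adduct of an azine and an alkene. The reactant `C[C@@:6]12C[C@@H](C(N)=O)[C@@H:9]([CH:3]=[N:7]1)[N:5]=[N:1]2` is a bicycle with C6 and C9 as bridgeheads, joined by three two-atom bridges. One bridge is N1 and N5, doubly bonded to each other, with N1 on C6 and N5 on C9. The second is the imine pair, with N7 on C6 and C3 on C9, doubly bonded to each other. The third is a saturated carbon pair: a methylene on C6 and, on C9, a ring carbon carrying the carboxamide group. C6 also carries a methyl group and C9 a hydrogen. Breaking C6-N1 and N5-C9 releases the N1 and N5 bridge as dinitrogen `[N:5]#[N:1]`, in which N1-N5 rises to a triple bond. The new ring `C[C:6]1=[N:7][CH:3]=[CH:9][C@H](C(N)=O)C1` is six-membered, with N7 as its one nitrogen: C6-N7 rises to a double bond, C3-N7 drops to a single bond and C9-C3 rises to a double bond. C6 is now an imine carbon bearing the methyl group, and C9 an alkene carbon bearing its hydrogen. Geometries from B3LYP-D3(BJ)/def2-SVP; on them electronic energies in the gas phase, barriers from the reactant at its lowest located minimum. 9.8 kcal/mol at M06-2X/def2-TZVP, 11.0 kcal/mol at ωB97M-V/def2-TZVP: this step's barrier moves by +1.2 kcal/mol between the two. Among the 376 steps of its class computed alike the median move is +1.3 kcal/mol; between +1.2 kcal/mol and +1.5 kcal/mol lie eight of ten: this step lies at the lower edge of that span. For a next step of this class computed alike: add the class's median to the barrier at M06-2X/def2-TZVP and allow for 0.2 kcal/mol: in eight of ten or more of these steps the sum lay that near the barrier at ωB97M-V/def2-TZVP. For this step the sum of 9.8 kcal/mol and the median is 11.1 kcal/mol; the barrier at ωB97M-V/def2-TZVP is 11.0 kcal/mol, 0.1 kcal/mol away, within the allowance; without the median the distance is 1.2 kcal/mol. This step is one of the 376 steps counted.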